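Which number do I quote as the barrier of this step, when one saddle point can carry several?

Start with the structures: `CCC(=O)/[C:7](C)=[S+:2]/[O-:4].FC(F)(F)[C:5]#[C:3]C(F)(F)F>>CCC(=O)[C@:7]1(C)[S:2][O:4][C:3](C(F)(F)F)=[C:5]1C(F)(F)F`. On the left, C7 carries a methyl group and a carbonyl group that bears an ethyl group, and a double bond joins C7 to S2. S2 holds O4, with the positive formal charge on S2 and the negative one on O4. In the alkyne, C5 and C3 each carry a trifluoromethyl group. Reading across the arrow, C7-C5 forms, O4-C3 forms, C5-C3 drops to a double bond, and C7-S2 drops to a single bond. A ring of five atoms closes, made of C7, S2, O4, C3 and C5.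

As drawn, from left to right, this step is a 1,3-dipolar cycloaddition of a sulfine (a thiocarbonyl oxide) to an alkyne.

This sulfine has two forms, and this step starts from the one with the larger group on carbon across from the oxygen; its barrier and reaction energy count from that form alone.

So there are three things to ask. How high is the saddle point on the way to that ring? What becomes of that height as the kind of energy changes? And what becomes of it as the level changes?

We need one convention to begin with. Here the level is ωB97M-V/def2-TZVP//B3LYP-D3(BJ)/def2-SVP in the gas phase, energies are told in electronic energy and a barrier is measured from the separated molecules, save where something else is named. On that footing, the step has an 18.0 kcal/mol barrier at ωB97M-V/def2-TZVP//B3LYP-D3(BJ)/def2-SVP in the gas phase, in electronic energy, above the separated molecules.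

Now take the kinds of energy one at a time. Next in line stands an 18.7 kcal/mol barrier at ωB97M-V/def2-TZVP//B3LYP-D3(BJ)/def2-SVP in the gas phase, in electronic energy with zero-point energy, above the separated molecules. After that comes an 18.1 kcal/mol barrier at ωB97M-V/def2-TZVP//B3LYP-D3(BJ)/def2-SVP in the gas phase, in enthalpy, above the separated molecules. The step then shows a 33.3 kcal/mol barrier at ωB97M-V/def2-TZVP//B3LYP-D3(BJ)/def2-SVP in the gas phase, in free energy (harmonic, 1 atm), above the separated molecules. The treatment of the low modes enters with a 33.3 kcal/mol barrier at ωB97M-V/def2-TZVP//B3LYP-D3(BJ)/def2-SVP in the gas phase, in free energy (low modes after Grimme, 1 atm), above the separated molecules.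

One choice remains. A standard state is the agreed pressure or concentration of each species to which a free energy refers, and for dissolved species it is a fixed molar concentration. With that choice, the calculation gives a 31.4 kcal/mol barrier at ωB97M-V/def2-TZVP//B3LYP-D3(BJ)/def2-SVP in the gas phase, in free energy (harmonic, 1 M), above the separated molecules. The low-mode treatment on the same footing brings a 31.4 kcal/mol barrier at ωB97M-V/def2-TZVP//B3LYP-D3(BJ)/def2-SVP in the gas phase, in free energy (low modes after Grimme, 1 M), above the separated molecules.

What does the level do to the same structures? With the saddle point and the minima on both sides kept as optimised at B3LYP-D3(BJ)/def2-SVP, the barrier in electronic energy above the separated molecules in the gas phase comes to 7.4 kcal/mol at B3LYP-D3(BJ)/def2-SVP, 18.8 kcal/mol at B3LYP-D3(BJ)/def2-TZVP, 19.2 kcal/mol at M06-2X/def2-TZVP, 7.3 kcal/mol at PBE0-D3(BJ)/def2-SVP and 18.0 kcal/mol at ωB97M-V/def2-TZVP.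

Each of these can be set beside the level of the geometry itself. In the first comparison, set against B3LYP-D3(BJ)/def2-SVP, B3LYP-D3(BJ)/def2-TZVP//B3LYP-D3(BJ)/def2-SVP raises the barrier, counted from the separated molecules, by 11.4 kcal/mol; both barriers are in electronic energy in the gas phase. In the second, set against B3LYP-D3(BJ)/def2-SVP, M06-2X/def2-TZVP//B3LYP-D3(BJ)/def2-SVP raises the barrier, counted from the separated molecules, by 11.8 kcal/mol; both barriers are in electronic energy in the gas phase. In the third, set against B3LYP-D3(BJ)/def2-SVP, PBE0-D3(BJ)/def2-SVP//B3LYP-D3(BJ)/def2-SVP moves the barrier, counted from the separated molecules, by 0.1 kcal/mol: the two values count as about the same; both barriers are in electronic energy in the gas phase.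

Where does the step lead? The path has a -52.5 kcal/mol reaction energy at B3LYP-D3(BJ)/def2-SVP in the gas phase, in electronic energy, between the minima at the two ends of the path. It also has a -46.6 kcal/mol reaction energy at ωB97M-V/def2-TZVP//B3LYP-D3(BJ)/def2-SVP in the gas phase, in electronic energy, between the minima at the two ends of the path.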